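`N#CC[C:3](CC#N)=[S+:8][O-:9].C[C:2]#[C:7]Br`

Note to self: read the structures first, energies only afterwards. C3 carries two cyanomethyl groups and a double bond to S8. S8 has the formal plus charge, and O9, bonded to S8, has the formal minus charge. Each cyano group sits one methylene away from C3, so neither cyano group is on a reacting atom. In the second reactant, C2 carries a methyl group, C7 carries a bromine, and a triple bond joins C2 and C7. Both carbons of that triple bond have one substituent each.

The reaction as drawn: `N#CC[C:3](CC#N)=[S+:8][O-:9].C[C:2]#[C:7]Br>>C[C:2]1=[C:7](Br)[O:9][S:8][C:3]1(CC#N)CC#N`

Comparing the two sides atom by atom: C3-C2 forms, O9-C7 forms, and these are the two new bonds. C3-S8 drops to a single bond. C2-C7 is drawn triple on the left and double on the right. The formal charges on S8 and O9 are gone on the right. The product as drawn holds a ring of five atoms. Going round it: C2 with its methyl group, C7 with its bromine, then O9, S8, and C3 with both cyanomethyl groups, which closes back onto C2.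

As drawn, from left to right, this step is a 1,3-dipolar cycloaddition of a sulfine (a thiocarbonyl oxide) to an alkyne.

Two conventions for everything below. Energies are given in electronic energy at B3LYP-D3(BJ)/def2-SVP in the gas phase, unless something else is named, and a barrier is counted from the complex of the two partners. The bond orders are of Wiberg's kind, in the IAO basis.

Now the path, from the reactant end to the product end. Two atom pairs matter on the way: C3 with C2, and O9 with C7. Where does the transition state lie? The transition state lies at 35% of the stretch of the path in which the bonds change. Watch C3-C2 and O9-C7 on the computed path: 35% into the stretch of the path in which the bonds change, the electronic energy at B3LYP-D3(BJ)/def2-SVP in the gas phase stands at 23.6 kcal/mol above the complex of the two partners; C3-C2 is 2.34 Å long (bond order 0.30), O9-C7 is 2.16 Å long (0.27). Early or late, going by the bonds? Judged by how far the bond changes have come, the transition state is early.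

How high is the climb to it? The calculation finds a barrier of 23.6 kcal/mol in electronic energy above the complex of the two partners at B3LYP-D3(BJ)/def2-SVP in the gas phase. The same saddle point carries a barrier of 31.4 kcal/mol in electronic energy above the complex of the two partners at ωB97M-V/def2-TZVP//B3LYP-D3(BJ)/def2-SVP in the gas phase.

How many stages does the path have? The path has a single stage. Where along the stretch is each of C3-C2 and O9-C7 half changed? C3-C2 is half changed at 48% of the stretch of the path in which the bonds change, and O9-C7 is half changed at 54% of that stretch.

Next stop, again C3-C2 and O9-C7: 76% into the stretch of the path in which the bonds change, the electronic energy at B3LYP-D3(BJ)/def2-SVP in the gas phase stands at 8.5 kcal/mol below the complex of the two partners; C3-C2 is 1.88 Å long (bond order 0.81), O9-C7 is 1.65 Å long (0.83). At 76% of that stretch the path is not yet at its end: the energy there lies 48.9 kcal/mol above the minimum at the product end of the path. The calculation gives a reaction energy of -57.4 kcal/mol in electronic energy between the minima at the two ends of the path at B3LYP-D3(BJ)/def2-SVP in the gas phase. A basis as small as def2-SVP describes oxidised sulfur poorly. With the geometries unchanged, a better level, ωB97M-V/def2-TZVP, gives this step a reaction energy of -49.7 kcal/mol.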